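`N#Cc1cc[c:3]([C:4](=O)[N:7]=[N+:1]=[N-:9])cc1>>N#Cc1cc[c:3]([N:7]=[C:4]=O)cc1.[N:1]#[N:9]`

`COc1cccc[c:3]1[C:4](=O)[N:7]=[N+:1]=[N-:9]>>COc1cccc[c:3]1[N:7]=[C:4]=O.[N:1]#[N:9]`

The two reactions drawn here belong to one class: read from left to right, each is a Curtius rearrangement.

What stays the same in both: the reacting core, an acyl azide with carbonyl carbon C4, its oxygen, and a chain of three nitrogens, N7, N1 and N9, with N7 on C4. C3 is the ring carbon that carries C4, and the ring is a six-carbon benzene ring in the 4-cyanophenyl member and the 2-methoxyphenyl member alike. In both, C3-N7 forms and C3-C4 breaks, which puts the aryl ring on nitrogen. N7-N1 breaks as well. C4-N7 rises to a double bond and N1-N9 to a triple bond, and N1 and N9 leave as a molecule of dinitrogen. Products: that dinitrogen plus an aryl isocyanate, with N7 on C3 and C4 between N7 and the oxygen. What changes is the aryl group on C4, and C3 of that group is itself a reacting atom. In the 4-cyanophenyl member a cyano group stands on the ring carbon para to C3, three ring bonds from C3, on no reacting atom and next to none. In the 2-methoxyphenyl member a methoxy group stands on the ring carbon right next to C3.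

The geometries come from the gas phase for both media; electronic energy and the level B3LYP-D3(BJ)/def2-SVP apply to every barrier here; the zero of both barriers is the reactant at its lowest located minimum; no lower barrier is named where the two lie within 1.0 kcal/mol.

The barriers in the gas phase are 41.0 kcal/mol for the 4-cyanophenyl member and 36.2 kcal/mol for the 2-methoxyphenyl member; between the two lies a gap of 4.8 kcal/mol, the 2-methoxyphenyl member being the lower.

In a conductor-like polarizable continuum model of acetonitrile the calculation gives 38.9 kcal/mol for the 4-cyanophenyl member and 34.1 kcal/mol for the 2-methoxyphenyl member: the 2-methoxyphenyl member has the lower barrier, by 4.8 kcal/mol.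

From the gas phase to the conductor-like model of acetonitrile the 4-cyanophenyl member's barrier moves by -2.1 kcal/mol and the 2-methoxyphenyl member's by -2.1 kcal/mol; the gap, the 2-methoxyphenyl member's barrier less the 4-cyanophenyl member's, stays at -4.8 kcal/mol: unchanged to the tenth.

Among 238 counted pairs that 183 reactions of the class form, the sizes of the moves have these medians: 1.4 kcal/mol for a barrier, 0.3 kcal/mol for a gap; for eight of ten gaps the move is 0.7 kcal/mol or less; where the gap is called in the gas phase, in 100 pairs, the order holds in the conductor-like model of acetonitrile in 85, turns in none and is too close to call in 15; this pair is one of those counted.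

Should a further pair of this class come up, the gap in the gas phase stands for the gap in the conductor-like model of acetonitrile, give or take 0.7 kcal/mol in eight cases of ten; a barrier by itself moves by 1.4 kcal/mol in the median, at least twice as far as a gap (0.3 kcal/mol); the 0.7 kcal/mol comes from the spread of the gaps' moves and says nothing of the error of the continuum model.

With 0.0 kcal/mol, the move of this pair's gap lies within the allowance of 0.7 kcal/mol; the order of the two holds, with the 2-methoxyphenyl member the lower in the gas phase as in the conductor-like model of acetonitrile.

How often such an estimate holds was counted on some computed cases of the class; for further cases it may hold less often.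

On the same geometries the more reliable ωB97M-V/def2-TZVP gives gas-phase barriers of 31.9 kcal/mol for the 4-cyanophenyl member and 27.3 kcal/mol for the 2-methoxyphenyl member.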